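The 3-cyanophenyl member: `N#Cc1cccc([C:3]2=[CH:5][CH2:6][CH2:9]2)c1>>N#Cc1cccc([C:3]([CH:5]=[CH2:6])=[CH2:9])c1`. The tert-butoxycarbonyl member: `CC(C)(C)OC(=O)[C:3]1=[CH:5][CH2:6][CH2:9]1>>CC(C)(C)OC(=O)[C:3]([CH:5]=[CH2:6])=[CH2:9]`.

The pair shown is made of two reactions of a single class: each time, from left to right as drawn, an electrocyclic ring opening of a cyclobutene.

Both members have the same core and the same bond changes. Each left-hand side holds a four-membered carbon ring with one double bond in it. The ring atoms, in order, are C3, C5, C6 and C9; the double bond is C3-C5, and C9 is joined back to C3. Each right-hand side holds an open diene chain of those same carbons, running C9, C3, C5, C6, with methylene ends at C9 and C6. C6-C9 breaks, and the ring is gone. C5-C3 drops to a single bond. C6-C5 rises to a double bond, and C3-C9 rises to a double bond.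

The one group changed from member to member is the group on C3. On both sides of each reaction it sits directly on an atom whose bonds change. In the 3-cyanophenyl member, C3 is bonded to a carbon of a benzene ring, and the cyano group stands meta to that carbon. In the tert-butoxycarbonyl member, C3 is bonded to the carbonyl carbon of an ester group, and the tert-butyl group stands on the ester's single-bonded oxygen.

Neither the level nor the medium changes: each number is a reaction energy at B3LYP-D3(BJ)/def2-SVP in the gas phase; the four numbers rest on the structures optimised at B3LYP-D3(BJ)/def2-SVP, on which the harmonic frequencies are computed at the same level; both reaction energies are defined alike: the difference between the reactant and the product, each at its lowest located minimum, with the left-hand side subtracted; lower means more negative or less positive, and a lower member is named only where the two differ by more than 1.0 kcal/mol; each free energy is that of ideal gases at 1 atm and 298.15 K.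

Taken in electronic energy, the reaction energy is -5.9 kcal/mol in the 3-cyanophenyl member's case and -8.3 kcal/mol in the tert-butoxycarbonyl member's: a difference of 2.4 kcal/mol, and the tert-butoxycarbonyl member lies lower.

For the reaction energy in free energy the calculation returns -6.9 kcal/mol for the 3-cyanophenyl member and -9.9 kcal/mol for the tert-butoxycarbonyl member, so that the tert-butoxycarbonyl member lies 3.0 kcal/mol lower.

The tert-butoxycarbonyl member's reaction energy less the 3-cyanophenyl member's equals the energy of an exchange on paper, in which the tert-butoxycarbonyl member's reaction runs forwards and the 3-cyanophenyl member's backwards.

Between electronic energy and free energy the shifts in reaction energy are -1.0 kcal/mol for the 3-cyanophenyl member, -1.6 kcal/mol for the tert-butoxycarbonyl member; that takes the difference from -2.4 kcal/mol to -3.0 kcal/mol: a change of 0.6 kcal/mol.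

From 120 reactions of this class 177 pairs were formed and counted: 0.4 kcal/mol is the median size of a difference's change, 1.2 kcal/mol that of a reaction energy's shift; in eight pairs out of ten the change is 0.7 kcal/mol or less; a lower member can be named in electronic energy in 114 pairs: in free energy the same member is lower in 108, the other in none, and the call is too close in 6; this pair was itself counted for the class.

For a pair of the class that was not counted, the difference in free energy can be put equal to the one in electronic energy, a rule that is off by 0.7 kcal/mol or less eight times out of ten; in 108 of the 114 ranked pairs the lower member stays the same; for a single reaction energy the median shift is 1.2 kcal/mol: at least twice a difference's 0.4 kcal/mol; the counts compare one setting with the other and give no verdict on the harmonic treatment.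

Carried over unchanged, this pair's difference would be off by 0.6 kcal/mol, within the 0.7 kcal/mol allowed; in electronic energy as in free energy, the lower reaction energy belongs to the tert-butoxycarbonyl member.

How often such an estimate holds was counted on some computed cases of the class; for further cases it may hold less often.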